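How high is the barrier for this one step? I write the step down before anything else. `c1([nH]nc(c1C#N)N)-c1ccc2ccn(Cc3cccnc3[O-:7])c2c1.[CH3:6][Br:1]>>n1c(c(Cn2ccc3ccc(-c4c(C#N)c(N)n[nH]4)cc32)ccc1)[O:7][CH3:6].[Br-:1]` This is a displacement of halide from an alkyl halide by an aryloxide.

I read the labels. O7-C6 forms. C6-Br1 breaks. Those are the two changes I have to follow. O7 carries the formal negative charge. It sits on a pyridine ring, on the carbon next to the ring nitrogen. The other carbon neighbour of that atom bears a methylene group. That methylene links the pyridine ring to the nitrogen of a fused bicyclic unit. The six-membered ring of that unit carries a five-membered ring with an amino group and a cyano group. None of these groups is bonded to C6. C6 is a methyl carbon: three hydrogens and Br1.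

I have three questions. How long are the two reacting bonds at the transition state? How much bonding do they have there? Which partner hands over charge?

I begin with the breaking bond in the reactant. The bromomethane has C6-Br1 at 1.96 Å at the reactant end. Now the saddle point. There I find O7-C6 of length 1.98 Å and C6-Br1 at 2.42 Å at the transition state. What angle do the three atoms make? This structure has an angle O7-C6-Br1 of 177° in the transition state. On the other side of the step, I read O7-C6 at 1.46 Å in the path's last minimum.

How much bonding do the two distances at the saddle point carry? Bond orders (Wiberg) and charges were computed with GFN2-xTB. I find a bond order of 0.34 for O7-C6 in the transition structure and a bond order of 0.55 for C6-Br1.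

Which way does the charge go? The substrate has given up charge at the saddle point, and the bromomethane has taken up charge at the transition state.

I come back to my opening question. Values are gas-phase electronic energy, counted from the partners' complex, except where stated. The geometries and energies stem from a neural network potential, OrbMol v2. For this step, the computation returns a barrier that comes to 19.3 kcal/mol. The path started from a single initial conformer. The potential imitates ωB97M-V with def2-TZVPD.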